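`Br[c:7]1[cH:9][cH:6]o[cH:8]1.O=[N+]([O-])[CH:2]=[CH2:3]`

Start with what you can read off the drawings, before any energy comes in. Both reactions use the same five-membered ring, `Br[c:7]1[cH:9][cH:6]o[cH:8]1`. Its carbons C6 and C8 are each bonded to the oxygen, C7 carries the bromine, and C7 sits next to C8. The other partner has a methylene end, C3, joined by a double bond to C2. What differs between the two reactions? One thing: the group on C2. That group is a nitro group in `C=C[N+](=O)[O-]` and a trifluoroacetyl group in `C=CC(=O)C(F)(F)F`.

Now follow the atoms through the nitro member: `Br[c:7]1[cH:9][cH:6]o[cH:8]1.O=[N+]([O-])[CH:2]=[CH2:3]>>O=[N+]([O-])[C@@H:2]1[C@H:6]2O[C@H:8]([C:7](Br)=[CH:9]2)[CH2:3]1`. Two bonds form, C6-C2 and C8-C3. The varied group therefore stands directly on an atom that gains a bond, and C3, the atom next to it, gains the other one. This leaves you with some open questions. What does the swap do to the barrier? How far has each new bond come at the transition state? How evenly do the two bonds change? Where does the step end?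

Take the barrier to begin with, and note the convention: barriers are counted from the separated molecules; unless something else is named they are given in electronic energy, in the gas phase, at ωB97M-V/def2-TZVP//B3LYP-D3(BJ)/def2-SVP. For this pair, from the trifluoroacetyl member to the nitro member the barrier in electronic energy above the separated molecules at ωB97M-V/def2-TZVP//B3LYP-D3(BJ)/def2-SVP in the gas phase goes up by 2.6 kcal/mol, from 11.6 kcal/mol to 14.2 kcal/mol.

Turn now to the two transition states, where the charges are IAO charges and the bond orders are of Wiberg's kind, in the IAO basis, at B3LYP-D3(BJ)/def2-SVP. The group stands on C2, and the bond to take up next is C6-C2. How does it compare with C8-C3 in each member? The calculation finds that at the transition state of the trifluoroacetyl member, C6-C2 is less advanced than C8-C3. Over in the nitro member, C8-C3 is further along than C6-C2 at the transition state of the nitro member. And how evenly do the two bonds change? In the computed structures, the synchronicity at the transition state of the trifluoroacetyl member, 0.49, is smaller than that at the transition state of the nitro member, 0.67.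

What about charge on the two carbons of the partner that carries the group? On the substituted carbon, the charge on C2 at the transition state of the trifluoroacetyl member, -0.25 e, is more negative than that at the transition state of the nitro member, -0.16 e. At the methylene end, the charge on C3 at the transition state of the trifluoroacetyl member, -0.23 e, is more positive than that at the transition state of the nitro member, -0.26 e. And the ring carbons that receive the new bonds? For these atoms and for the progress of the bonds, the two members are about the same in the mean share of their change in bond order that the two forming bonds have made, the charge on C6 and the charge on C8, all at the transition state.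

Where does each step end? Read the products, `O=[N+]([O-])[C@H:2]1[CH2:3][C@@H:8]2O[C@H:6]1[CH:9]=[C:7]2Br` and `O=C([C@@H:2]1[CH2:3][C@H:8]2O[C@@H:6]1[CH:9]=[C:7]2Br)C(F)(F)F`. In each, C9-C7 rises to a double bond while C2-C3, C6-C9 and C7-C8 drop to single bonds, and the oxygen now bridges C6 and C8. For the energy of that closure, the calculation has it that the reaction energy in electronic energy between the separate, relaxed molecules of the two sides at ωB97M-V/def2-TZVP//B3LYP-D3(BJ)/def2-SVP in the gas phase for the nitro member, -19.2 kcal/mol, is lower than that for the trifluoroacetyl member, -16.9 kcal/mol.

To close, take the pair of barriers with the method behind the geometries: the barrier in electronic energy above the separated molecules at B3LYP-D3(BJ)/def2-SVP in the gas phase for the trifluoroacetyl member, 5.8 kcal/mol, is lower than that for the nitro member, 9.5 kcal/mol.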